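`c1ccc([N-:6][N+:2]#[CH:7])cc1.C[C:5]#[CH:3]`

C7-C3 and N6-C5: which partners do these two new bonds join, and what has to be broken, in `c1ccc([N-:6][N+:2]#[CH:7])cc1.C[C:5]#[CH:3]>>C[c:5]1[n:6](-c2ccccc2)[n:2][cH:7][cH:3]1`?

As drawn, from left to right, this step is a 1,3-dipolar cycloaddition of a nitrile imine to an alkyne.

What is the first partner? It is a chain of N6, N2 and C7 with a phenyl ring on N6. N6 carries the formal negative charge and N2 the formal positive charge. N2 is joined to C7 by a triple bond, and C7 bears one hydrogen.

What is the second partner? It is the alkyne, with C3 and C5 joined by a triple bond. C5 bears a methyl group, and C3 bears one hydrogen.

Which atoms meet? C7 bonds to C3 and N6 bonds to C5, and no bond has to be broken outright. The nitrogen with the phenyl ring meets the carbon with the methyl group.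

What does the product look like? It is a neutral ring of five atoms, two nitrogens and three carbons, in the order C5, N6, N2, C7, C3. The triple bonds C7-N2 and C3-C5 of the reactants are ring bonds here.

One level serves throughout, B3LYP-D3(BJ)/def2-SVP, and the energies are electronic; nothing was optimised in a solvent model: the gas-phase geometries are kept, and the energy in such a model is computed on them as they are; the zero of every barrier is the separated molecules.

The barrier of this step is 5.0 kcal/mol in the gas phase, 6.8 kcal/mol in a conductor-like polarizable continuum model of acetonitrile; the shift with the change of medium is +1.8 kcal/mol.

In the class as counted, 341 steps, the shifts centre on a median of +2.1 kcal/mol, with eight of ten inside +1.3 kcal/mol to +3.1 kcal/mol; this step is one of the counted; it lies within that span.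

For a further step that belongs to this class, its barrier in the gas phase plus 2.1 kcal/mol stands for the one in the conductor-like model of acetonitrile, the margin being 1.0 kcal/mol (so far does the span reach from its median); what the margin covers is the shift's spread among the counted steps, not a model's error.

Carried out on this step, the rule gives 5.0 kcal/mol plus 2.1 kcal/mol, that is 7.1 kcal/mol; the barrier computed in the conductor-like model of acetonitrile is 6.8 kcal/mol; the two lie 0.3 kcal/mol apart, inside the margin; with nothing added the gap would be 1.8 kcal/mol.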